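`C[C:1](CO)=[CH2:8].Fc1cc(F)cc([C:5](=[O:4])[O:9][OH:10])c1>>C[C@:1]1(CO)[CH2:8][O:10]1.Fc1cc(F)cc([C:5]([OH:4])=[O:9])c1`

`C[C:1](CO)=[CH2:8].CC(C)[C:5](=[O:4])[O:9][OH:10]>>C[C@:1]1(CO)[CH2:8][O:10]1.CC(C)[C:5]([OH:4])=[O:9]`

Taken from left to right as drawn, the one reaction is an epoxidation of an alkene by a peracid (the Prilezhaev reaction) and so is the other.

The 3,5-difluorophenyl member and the isopropyl member have one alkene on the left-hand side and one epoxide on the right-hand side in common. Beside the alkene, each left-hand side holds a peracid; beside the epoxide, each right-hand side holds the carboxylic acid of that peracid. The right-hand side has three bonds that the left-hand side lacks: C8-O10 and C1-O10, which close the epoxide ring, and H10-O4, the new oxygen-hydrogen bond of the acid. Two bonds are gone: O10-O9, the peroxide link, and O10-H10. C8-C1 drops to a single bond. At the acid carbon, C5-O4 drops to a single bond and O9-C5 rises to a double bond, with O4 carrying the former H10 and O9 standing as the carbonyl oxygen on the right-hand side. The one changed group is the one on C5: a 3,5-difluorophenyl ring in the 3,5-difluorophenyl member, an isopropyl group in the isopropyl member. On the left-hand side it sits directly on C5, an atom whose bonds change, and the alkene holds no part of it. On the right-hand side it sits on C5 of the acid, and the epoxide, with C1, C8 and O10, is a separate molecule that holds no part of it.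

A reaction energy is, for both members, the difference between the separate, relaxed molecules of the two sides, left-hand side subtracted from right-hand side; two reaction energies within 1.0 kcal/mol of each other are too close to call; otherwise the more negative one is named as the lower; only the level changes; the reaction energies stay electronic and in the gas phase; structures are not part of the comparison: reactants and products are those optimised at B3LYP-D3(BJ)/def2-SVP for both levels. The 3,5-difluorophenyl member's reaction energy at B3LYP-D3(BJ)/def2-SVP amounts to -53.5 kcal/mol, the isopropyl member's to -51.9 kcal/mol: a difference of 1.6 kcal/mol, and the 3,5-difluorophenyl member lies lower. For the reaction energy at B3LYP-D3(BJ)/def2-TZVP the calculation returns -49.8 kcal/mol for the 3,5-difluorophenyl member and -47.9 kcal/mol for the isopropyl member, so that the 3,5-difluorophenyl member lies 1.9 kcal/mol lower. On paper, the isopropyl member's reaction forwards and the 3,5-difluorophenyl member's backwards add up to an exchange, whose energy is the isopropyl member's reaction energy less the 3,5-difluorophenyl member's. From B3LYP-D3(BJ)/def2-SVP to B3LYP-D3(BJ)/def2-TZVP, +3.7 kcal/mol is the shift of the 3,5-difluorophenyl member's reaction energy and +4.0 kcal/mol that of the isopropyl member's: the difference goes from +1.6 kcal/mol to +1.9 kcal/mol, a change of 0.3 kcal/mol. The count for this class covers 570 pairs built from 412 reactions: a pair's difference changes by a median of 0.2 kcal/mol, against 2.9 kcal/mol for a reaction energy alone, both as sizes; in eight pairs out of ten the change is 0.5 kcal/mol or less; ranking is possible at B3LYP-D3(BJ)/def2-SVP for 314 pairs: at B3LYP-D3(BJ)/def2-TZVP the ranking comes out the same in 302, opposite in none, too close to call in 12; this pair was itself counted. Looking ahead to the next pair of this class, the difference at B3LYP-D3(BJ)/def2-SVP is kept as the estimate at B3LYP-D3(BJ)/def2-TZVP, with 0.5 kcal/mol either way covering eight cases out of ten; the lower member stays the lower in 302 of 314 pairs that can be ranked; the 0.2 kcal/mol of a difference compares with 2.9 kcal/mol for a reaction energy on its own: at least double; the 0.5 kcal/mol reflects how the differences scatter, not how accurate either level is. In this pair the difference changes by 0.3 kcal/mol, within the rule's 0.5 kcal/mol; the ranking is the same both times: the 3,5-difluorophenyl member lies lower at B3LYP-D3(BJ)/def2-SVP and at B3LYP-D3(BJ)/def2-TZVP.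

How often such an estimate holds was counted on some computed cases of the class; for further cases it may hold less often.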